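In this case a furan ring, joined through the carbon next to its oxygen, sits on one of the reacting carbons: `c1coc([C@@H:4]2[CH:8]=[CH:1][CH2:2][N:9]=[N:5]2)c1>>c1coc(/[CH:4]=[CH:8]\[CH:1]=[CH2:2])c1.[N:5]#[N:9]`. The step drawn here, read from left to right, is a retro-Diels-Alder loss of dinitrogen from a 3,6-dihydropyridazine to a diene. The reactant is a six-membered ring in which C4 carries the furan ring and one hydrogen and is a stereocentre as drawn; C4 is bonded to N5 and to the alkene carbon C8. On the other side of the ring, N9 is bonded to C2, a methylene carbon whose other ring neighbour is the alkene carbon C1, and N9-N5 is drawn as a double bond. Two bonds break: C4-N5 and C2-N9. The two nitrogens leave as dinitrogen, `[N:5]#[N:9]`, in which N9-N5 is drawn as a triple bond. The carbon chain becomes the diene `[CH2:2]=[CH:1]/[CH:8]=[CH:4]\c1ccco1`: C4-C8 rises to a double bond, C8-C1 drops to a single bond, and C1-C2 rises to a double bond. In that diene the C4-C8 double bond is drawn with the furan ring and C1 on the same side, and C2 is a terminal methylene carbon. C4 is no stereocentre in the product. Barriers are heights above the reactant at its lowest located minimum; no structure was relaxed in a solvent model: each such model acts on the gas-phase geometries as they are; the barriers told here are electronic energies, all at B3LYP-D3(BJ)/def2-SVP. For this step the calculation gives a barrier of 9.7 kcal/mol in a conductor-like polarizable continuum model of acetonitrile and of 10.3 kcal/mol in the SMD (solvation model based on density) continuum model of acetonitrile: the change of model shifts the barrier by +0.6 kcal/mol. With 345 steps of this class counted, the median of the shifts is +0.7 kcal/mol, and +0.5 kcal/mol to +0.9 kcal/mol is the span of eight in ten; this step, itself counted, lies within that span. For a further step that belongs to this class, the estimate of the barrier in the SMD model of acetonitrile is the value in the conductor-like model of acetonitrile plus 0.7 kcal/mol, plus or minus 0.2 kcal/mol, the span's greatest distance from the median; what the margin covers is the shift's spread among the counted steps, not a model's error. Worked through for this step, 9.7 kcal/mol plus 0.7 kcal/mol equals 10.4 kcal/mol; the calculation in the SMD model of acetonitrile gives 10.3 kcal/mol; the two lie 0.1 kcal/mol apart, inside the margin; without the 0.7 kcal/mol of the rule the gap is 0.6 kcal/mol.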